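`C[C:8]1(C)[O:4][CH:1]=[C:5]1C(=O)C(F)(F)F`

Put a pentafluorophenyl group on C5 where a trifluoroacetyl group stood: how high is the barrier to opening the ring then?

Both starting materials are four-membered rings with one oxygen in the ring. Here is the trifluoroacetyl member, reactant and product side by side: `C[C:8]1(C)[O:4][CH:1]=[C:5]1C(=O)C(F)(F)F>>C[C:8](C)=[C:5](C(=O)C(F)(F)F)[CH:1]=[O:4]`. The pentafluorophenyl member starts from `CC1(C)OC=C1c1c(F)c(F)c(F)c(F)c1F` and opens to `CC(C)=C(C=O)c1c(F)c(F)c(F)c(F)c1F`.

Reading the drawing, one bond breaks: O4-C8. That is where the ring comes open. Around it, O4-C1 rises to a double bond, C5-C8 rises to a double bond, and C1-C5 drops to a single bond. What comes out is an open chain with a carbonyl at C1 and a carbon-carbon double bond from C5 to C8, the two methyl groups sitting on C8.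

The one thing I have changed is the group on C5. That atom is no end of the breaking bond. It sits next to C8, the atom that parts from O4, and C5-C8 and C1-C5 both run through it.

Three things are open. How high is the barrier in each member? How far has O4-C8 got at each transition state? And where does each step end?

For the energies, the level here is ωB97M-V/def2-TZVP//B3LYP-D3(BJ)/def2-SVP in the gas phase and the kind of energy electronic energy, save where another is named; a barrier is measured from the reactant at its lowest located minimum. In the calculation, going from the trifluoroacetyl member to the pentafluorophenyl member raises the barrier in electronic energy above the reactant at its lowest located minimum at ωB97M-V/def2-TZVP//B3LYP-D3(BJ)/def2-SVP in the gas phase by 5.0 kcal/mol, from 22.4 kcal/mol to 27.4 kcal/mol.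

Now to each transition state, and the bond to look at is the one that breaks, O4-C8, right beside the atom carrying the new group. For how far a bond has travelled, bond orders are Wiberg bond orders in the IAO basis, at B3LYP-D3(BJ)/def2-SVP. Set next to each other, the share of its change in bond order that O4-C8 has made at the transition state of the trifluoroacetyl member, 64%, and that at the transition state of the pentafluorophenyl member, 61%, are about the same. Placed on the path from ring to open chain, the transition state is late in both members.

Then the other end of the step, the open chains with their new carbonyl at C1. For these products, the reaction energy in electronic energy between the reactant and the product, each at its lowest located minimum at ωB97M-V/def2-TZVP//B3LYP-D3(BJ)/def2-SVP in the gas phase for the pentafluorophenyl member, -15.6 kcal/mol, is lower than that for the trifluoroacetyl member, -10.4 kcal/mol.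

For a second reading of the two barriers, the barrier in electronic energy above the reactant at its lowest located minimum at B3LYP-D3(BJ)/def2-SVP in the gas phase for the pentafluorophenyl member, 23.9 kcal/mol, is higher than that for the trifluoroacetyl member, 18.9 kcal/mol.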